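`CN(C)[C:6]([O:1][CH2:8][C:5](c1ccccc1)=[CH2:9])=[S:4]`

A dimethylamino group sits on C6 and a phenyl group on C5 in `CN(C)[C:6]([O:1][CH2:8][C:5](c1ccccc1)=[CH2:9])=[S:4]>>CN(C)[C:6](=[O:1])[S:4][CH2:9][C:5](c1ccccc1)=[CH2:8]`. The step drawn here, read from left to right, is a [3,3] rearrangement of an O-allylic thiono compound to the S-allylic thiolo compound, drawn as one step. The reactant, `[CH2:9]=[C:5]([CH2:8][O:1][C:6](=[S:4])N(C)C)c1ccccc1`, is a thiocarbonyl compound: C6 carries S4 by a double bond and O1 by a single bond, and O1 is tied to the methylene carbon C8. From C8 the chain runs to C5, and C5 ends in a double bond to the terminal methylene carbon C9. The three carbons C8, C5 and C9 form one unit, with the phenyl-bearing C5 at its middle and a methylene carbon at each end. The product, `[CH2:8]=[C:5]([CH2:9][S:4][C:6](=[O:1])N(C)C)c1ccccc1`, is a carbonyl compound: C6 carries O1 by a double bond and S4 by a single bond, and S4 is tied to the methylene carbon C9. From C9 the chain runs to C5, and C5 ends in a double bond to C8, the terminal methylene carbon on this side. The new bond on the product side is S4-C9, which joins the sulfur to the carbon drawn as the alkene end in the reactant. The bond that is gone is O1-C8. C6-O1 rises to a double bond, and S4-C6 drops to a single bond. C8-C5 rises to a double bond, and C5-C9 drops to a single bond. Each reaction energy is taken between the reactant and the product, each at its lowest located minimum; the energies are electronic, in the gas phase; both levels are run on one set of geometries, from B3LYP-D3(BJ)/def2-SVP. For this step the calculation gives a reaction energy of -11.6 kcal/mol at M06-2X/def2-TZVP and of -12.9 kcal/mol at ωB97M-V/def2-TZVP: a shift of -1.3 kcal/mol. Within the class, over 344 counted steps, the shift has a median of -1.4 kcal/mol, eight of ten from -1.8 kcal/mol to -1.1 kcal/mol; this step, one of those counted, lies inside that span. With a further step of this class in hand, its reaction energy at M06-2X/def2-TZVP less 1.4 kcal/mol stands for the one at ωB97M-V/def2-TZVP, give or take 0.4 kcal/mol, that span's farthest reach from its median; it is the shift's spread that the margin measures: how near either level comes to the true value is another matter. Worked on this step, -11.6 kcal/mol less 1.4 kcal/mol makes -13.0 kcal/mol, where ωB97M-V/def2-TZVP gives -12.9 kcal/mol; the difference, 0.1 kcal/mol, is inside the margin.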